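In `[CH2:8]=[N+:2]([O-:3])c1ccccc1`, C8 is a methylene end joined by a double bond to N2, and N2 carries the phenyl ring and O3; N2 bears the formal positive charge and O3 the formal negative one. In `[CH2:5]=[C:9](C)C=O`, C9 carries a methyl group and a formyl group and is joined by a double bond to C5, the other methylene end. Drawn in full, the step is `c1ccc([N+:2](=[CH2:8])[O-:3])cc1.C[C:9](C=O)=[CH2:5]>>C[C@:9]1(C=O)[CH2:8][N:2](c2ccccc2)[O:3][CH2:5]1`.

Which bonds change as drawn? C8-C9 and O3-C5 form, C8-N2 drops to a single bond, and C9-C5 drops to a single bond. The product holds a ring of five atoms: C9, C8, N2, O3 and C5. The methyl and formyl groups stay on C9, and the phenyl ring stays on N2. As drawn, from left to right, this step is a 1,3-dipolar cycloaddition of a nitrone to an alkene. The transition state in question is endo, with the formyl C=O s-cis to the C9-C5 double bond.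

How high is the barrier of this step? Unless something else is named, an energy here is an electronic energy at ωB97M-V/def2-TZVP on geometries from B3LYP-D3(BJ)/def2-SVP in the gas phase and a barrier is counted from the separated molecules. On that convention the step has a barrier that comes to 8.4 kcal/mol in electronic energy above the separated molecules at ωB97M-V/def2-TZVP//B3LYP-D3(BJ)/def2-SVP in the gas phase.

From which other point can the count begin? The complex of the two partners offers a second zero. The same saddle point also carries a barrier that comes to 10.3 kcal/mol in electronic energy above the complex of the two partners at ωB97M-V/def2-TZVP//B3LYP-D3(BJ)/def2-SVP in the gas phase. The distance between the two zeros has its own figure: counted from the complex of the two partners the barrier in electronic energy at B3LYP-D3(BJ)/def2-SVP in the gas phase is 4.7 kcal/mol higher than counted from the separated molecules. Keep basis-set superposition in mind: with a double-zeta basis, partners that sit close use each other's basis functions, so the complex and the saddle point both come out a few kcal/mol too low relative to the separated molecules.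

What does the choice of level do to the number, with the structures held fixed? The barrier in electronic energy above the separated molecules in the gas phase, always with the saddle point and the minima on both sides as optimised at B3LYP-D3(BJ)/def2-SVP, comes to 2.6 kcal/mol at B3LYP-D3(BJ)/def2-SVP, 5.4 kcal/mol at ωB97X-D/def2-SVP, 10.6 kcal/mol at ωB97X-D/def2-TZVP and 8.4 kcal/mol at ωB97M-V/def2-TZVP. Two shifts belong beside that row. In electronic energy in the gas phase, the change from B3LYP-D3(BJ)/def2-SVP to ωB97X-D/def2-SVP//B3LYP-D3(BJ)/def2-SVP raises the barrier, counted from the separated molecules, by 2.8 kcal/mol. In electronic energy in the gas phase, the change from B3LYP-D3(BJ)/def2-SVP to ωB97X-D/def2-TZVP//B3LYP-D3(BJ)/def2-SVP raises the barrier, counted from the separated molecules, by 8.0 kcal/mol.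

And what does a continuum around the molecules do to the count? The barrier, counted from the separated molecules, rises by 1.8 kcal/mol on the way from the gas phase into a conductor-like polarizable continuum model of acetonitrile, at B3LYP-D3(BJ)/def2-SVP, in electronic energy, and the barrier, counted from the separated molecules, moves by 1.0 kcal/mol on the way from the gas phase into the SMD (solvation model based on density) continuum model of acetonitrile, at B3LYP-D3(BJ)/def2-SVP, in electronic energy: the two values count as about the same. A second solvent brings two further entries. The barrier, counted from the separated molecules, moves by 0.9 kcal/mol on the way from the gas phase into a conductor-like polarizable continuum model of toluene, at B3LYP-D3(BJ)/def2-SVP, in electronic energy: the two values count as about the same, and the barrier, counted from the separated molecules, rises by 1.2 kcal/mol on the way from the gas phase into the SMD (solvation model based on density) continuum model of toluene, at B3LYP-D3(BJ)/def2-SVP, in electronic energy.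

Where does the step lead? The ring closure comes with a -31.3 kcal/mol reaction energy in electronic energy between the minima at the two ends of the path at ωB97M-V/def2-TZVP//B3LYP-D3(BJ)/def2-SVP in the gas phase. The same path shows a -25.0 kcal/mol reaction energy in electronic energy between the minima at the two ends of the path at B3LYP-D3(BJ)/def2-SVP in the gas phase.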